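What barrier does the step `C[C@H:7]1O[C@H:1]1[C@@:8](C)(N)[OH:6]>>C[C@H:7]1O[C@@H:1]([OH:6])[C@:8]1(C)N` have in two kinds of calculation, and what allowance carries over to a next step of its class?

The bonds to be made are C8-C7 and C1-O6, and the bonds to be broken are C1-C7 and C8-O6. In this step, as in every member of its class, a carbon-carbon bond forms, a carbon-oxygen bond forms, a carbon-carbon bond breaks and a carbon-oxygen bond breaks; the members are steps that start from one molecule, all from two public data sets and recomputed here. Of a structure only the changing bonds, and which of them have an atom in common, decide on membership; 10 non-hydrogen atoms is the largest member's size.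

The reactant is an epoxide, a three-membered ring of C1, C7 and one oxygen atom. C7 carries a methyl group and a hydrogen. C1 carries a hydrogen and, outside the ring, C8. C8 carries a methyl group, an amino group and the hydroxyl group whose oxygen is O6, and it has no hydrogen. Each of the four reacting atoms C1, C7, C8 and O6 stands in two of the changing bonds, and at the saddle point these atoms form a ring of four atoms. C1-C7 breaks, and the three-membered ring opens. The product is an oxetane: the new bond C8-C7 closes a four-membered ring of the oxygen atom, C1, C8 and C7. C1 now bears the hydroxyl group, held by the new bond C1-O6, and C8 bears its methyl and amino groups with no oxygen attached.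

On geometries from B3LYP-D3(BJ)/def2-SVP throughout: electronic energies in the gas phase, with barriers from the minimum at the reactant end of the path. 77.8 kcal/mol at B3LYP-D3(BJ)/def2-SVP, 83.2 kcal/mol at ωB97M-V/def2-TZVP: this step's barrier moves by +5.4 kcal/mol between the two. Among the 95 steps of its class computed alike the median move is +4.9 kcal/mol; between +1.5 kcal/mol and +8.1 kcal/mol lie eight of ten: this step lies inside that span. What carries over to a next step computed alike is the barrier at B3LYP-D3(BJ)/def2-SVP plus the class's median, with an allowance of 3.4 kcal/mol, as an estimate of the barrier at ωB97M-V/def2-TZVP: it held in eight of ten or more of these steps. Left as it stands, this step's 77.8 kcal/mol at B3LYP-D3(BJ)/def2-SVP lies 5.4 kcal/mol from its barrier at ωB97M-V/def2-TZVP; adding the median gives 82.7 kcal/mol and leaves 0.5 kcal/mol: within the allowance. This step is one of the 95 steps counted.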